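`C1CC1[NH2+:8][BH3-:4].FC(F)(F)[C:5](C1CC1)=[O:9]`

The nitrogen N8 bears a cyclopropyl group and the hydrogen H8, along with a second hydrogen, and it is bonded to the boron B4. B4 bears the hydrogen H4 and two further hydrogens. In the other molecule the carbonyl carbon C5, double-bonded to the oxygen O9, bears a cyclopropyl group and a trifluoromethyl group. Each cyclopropyl group is a three-membered ring of carbons, and the trifluoromethyl group has three fluorines on one carbon. The reaction as drawn is `C1CC1[NH2+:8][BH3-:4].FC(F)(F)[C:5](C1CC1)=[O:9]>>C1CC1[NH:8][BH2:4].FC(F)(F)[C@@H:5](C1CC1)[OH:9]`. The step drawn here, read from left to right, is a transfer of two hydrogens from an amine borane to a carbonyl group.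

Reading the two sides against each other, H4 leaves B4 for C5 and H8 leaves N8 for O9. So H4-C5 and H8-O9 form, while B4-H4 and H8-N8 break, and C5-O9 drops to a single bond. The two hydrogens arrive at the two ends of that carbon-oxygen bond. Of the hydrogens on the boron, only H4 moves; the two others stay on B4. N8 keeps its cyclopropyl group and its second hydrogen and stays bonded to B4. On the left C5 has three neighbours, on the right four: the former H4, O9 and the two groups it carried from the start. As drawn on the right, C5 is a stereocentre.

The setting, unless another is named: electronic energy, B3LYP-D3(BJ)/def2-SVP, the gas phase, with a barrier measured from the complex of the two partners. By bond order is meant the Wiberg bond order in the IAO basis, by charge the IAO charge. Watch H4 and H8 along the path: 26% into the stretch of the path in which the bonds change, the electronic energy at B3LYP-D3(BJ)/def2-SVP in the gas phase stands at 5.8 kcal/mol above the complex of the two partners; H8-O9 is 1.64 Å long (bond order 0.12), H4-C5 is 1.73 Å long (0.16), H8-N8 is 1.05 Å long (0.77), B4-H4 is 1.26 Å long (0.77).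

Where does the transition state lie? The transition state lies at 44% of the stretch of the path in which the bonds change.

How high is it? The calculation arrives at a 7.4 kcal/mol barrier in electronic energy above the complex of the two partners at B3LYP-D3(BJ)/def2-SVP in the gas phase. Beside it stands an 11.1 kcal/mol barrier in electronic energy above the complex of the two partners at ωB97M-V/def2-TZVP//B3LYP-D3(BJ)/def2-SVP in the gas phase.

How far have H4-C5, H8-O9, B4-H4 and H8-N8 come at that point? The four forming and breaking bonds have made 34% of their change in bond order at the transition state, on average: by that measure (under 40% early, over 60% late) it is early; where it lies on the way, in per cent of the stretch, is another measure.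

Do H8-N8 and H8-O9 change together or one after the other? Along the path H8-O9 and H8-N8 change together. H8-O9 has made half of its change by 53% of the stretch of the path in which the bonds change, and H8-N8 has made half of its change by 53% of that stretch.

What of B4-H4 and H4-C5, the two bonds at H4? B4-H4 has made half of its change by 45% of that stretch, and H4-C5 has made half of its change by 46% of that stretch. The path runs in one stage.

Back to H4 and H8, now with O9 and C5 in view: 75% into the stretch of the path in which the bonds change, the electronic energy at B3LYP-D3(BJ)/def2-SVP in the gas phase stands at 6.9 kcal/mol below the complex of the two partners; H8-O9 is 0.99 Å long (bond order 0.74), H4-C5 is 1.12 Å long (0.79), H8-N8 is 1.72 Å long (0.13), B4-H4 is 1.67 Å long (0.13). The path goes on beyond the point at 75% of that stretch: the energy there is still 13.1 kcal/mol above the minimum at the product end of the path. The step comes out at a -20.0 kcal/mol reaction energy in electronic energy between the minima at the two ends of the path at B3LYP-D3(BJ)/def2-SVP in the gas phase.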